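Start with the groups at the reacting atoms, as this drawing has them: `CC(=O)c1cc[n:1][c:8]([N:2]=[N+:6]=[N-:9])c1>>CC(=O)c1cc[n:1]2[c:8](c1)[n:2][n:6][n:9]2`. As drawn, from left to right, this step is an azide-tetrazole ring closure. What does the reactant carry? It is a pyridine with N1 as its ring nitrogen, and C8, the ring carbon bonded to N1, bears the azide group, a chain of three nitrogens. N2 is the chain atom bonded to C8, N6 is the central atom with the formal positive charge, and N9 is the terminal atom with the formal negative charge. N1 itself carries no substituent. An acetyl group stands on the ring carbon para to N1, with one ring carbon between it and C8. Which bond is new? N1-N9 forms, joining the end of the chain to the ring nitrogen, and C8-N2 gains double-bond character. What is the product? It is a bicycle, in which a new five-membered ring of four nitrogens and one carbon is fused to the six-membered ring. N1 and C8 are the two atoms that the rings share, and the drawing of the product has no formal charges. A solvent model enters by single points alone, on the geometries optimised in the gas phase; the zero of every barrier is the reactant at its lowest located minimum; barriers are told in electronic energy, at B3LYP-D3(BJ)/def2-SVP. This step's barrier stands at 20.6 kcal/mol in the gas phase and at 19.5 kcal/mol in a conductor-like polarizable continuum model of acetonitrile: a change of -1.1 kcal/mol. In the class as counted, 414 steps, the shift of the barrier has -1.2 kcal/mol as its median and -1.8 kcal/mol to -0.5 kcal/mol as the span of eight in ten; this step belongs to those counted and lies within that span. As for a further step of this class, take 1.2 kcal/mol off the value in the gas phase, and the result estimates that step's barrier in the conductor-like model of acetonitrile; the margin that goes with the estimate is 0.7 kcal/mol (so far does the span reach from its median); what the margin covers is the shift's spread among the counted steps, not a model's error; the margin of this class is larger than half of its median shift (0.7 kcal/mol against 1.2 kcal/mol): in eight of ten counted steps the barrier shifts the same way, by -1.8 kcal/mol at one end and -0.5 kcal/mol at the other. Carried out on this step, the rule gives 20.6 kcal/mol less 1.2 kcal/mol, that is 19.4 kcal/mol, beside 19.5 kcal/mol computed in the conductor-like model of acetonitrile; the gap, 0.1 kcal/mol, lies inside the margin; the barrier in the gas phase, left as it is, lies 1.1 kcal/mol from the value computed in the conductor-like model of acetonitrile.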